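The 4-fluorophenyl member: `Fc1ccc([N:7]=[N+:4]=[N-:5])cc1.C[C:8]#[CH:6]>>C[c:8]1[n:7](-c2ccc(F)cc2)[n:4][n:5][cH:6]1`. The 4-cyanophenyl member: `N#Cc1ccc([N:7]=[N+:4]=[N-:5])cc1.C[C:8]#[CH:6]>>C[c:8]1[n:7](-c2ccc(C#N)cc2)[n:4][n:5][cH:6]1`.

Taken from left to right as drawn, each of the two reactions is a 1,3-dipolar cycloaddition of an azide to an alkyne.

Single change between the two: the para substituent on the phenyl ring of the azide, a fluorine in the 4-fluorophenyl member and a cyano group in the 4-cyanophenyl member. Left-hand side of each: an aryl azide, the chain N7, N4, N5 with the aryl group on N7, a formal plus charge on N4 and a formal minus charge on N5, and next to it propyne, with the methyl group on C8 and a hydrogen on C6. Right-hand side of each: one molecule, a five-membered triazole ring of N7, N4, N5, C6 and C8, with no formal charges. The bond changes are the same in both members. New on the right-hand side: N7-C8 and N5-C6, the two bonds that close the ring. Gone from the drawing: the triple bond C8-C6 and the two double bonds N7-N4 and N4-N5; these three atom pairs are ring bonds on the right-hand side. The changed group sits at the same place on both sides: on the para carbon of the phenyl ring bonded to N7, so that whole ring stands between the fluorine or the cyano group and N7, the nearest atom whose bonds change.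

What is compared throughout is the electronic reaction energy in the gas phase; the four numbers rest on the structures optimised at B3LYP-D3(BJ)/def2-SVP; one definition serves both members: right-hand side less left-hand side, taken between the separate, relaxed molecules of the two sides; reaction energies are ranked with their signs, the more negative being the lower, and not ranked at 1.0 kcal/mol or less apart.

The 4-fluorophenyl member has a reaction energy of -69.7 kcal/mol at B3LYP-D3(BJ)/def2-SVP, the 4-cyanophenyl member one of -68.6 kcal/mol: the 4-fluorophenyl member is lower in reaction energy by 1.1 kcal/mol.

At B3LYP-D3(BJ)/def2-TZVP the 4-fluorophenyl member shows a reaction energy of -62.7 kcal/mol, the 4-cyanophenyl member one of -61.5 kcal/mol; the difference comes to 1.2 kcal/mol, and the lower value belongs to the 4-fluorophenyl member.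

The difference, the 4-cyanophenyl member's reaction energy less the 4-fluorophenyl member's, is what a formal exchange would cost or give: the 4-cyanophenyl member's reaction forwards together with the 4-fluorophenyl member's backwards.

From B3LYP-D3(BJ)/def2-SVP to B3LYP-D3(BJ)/def2-TZVP, +7.0 kcal/mol is the shift of the 4-fluorophenyl member's reaction energy and +7.1 kcal/mol that of the 4-cyanophenyl member's; the difference was +1.1 kcal/mol and becomes +1.2 kcal/mol: a change of 0.1 kcal/mol.

For 697 counted pairs from 504 reactions of the class, 0.5 kcal/mol is the median size of a difference's change, 8.3 kcal/mol that of a reaction energy's shift; in eight pairs out of ten the change is 0.9 kcal/mol or less; a lower member is named at B3LYP-D3(BJ)/def2-SVP in 438 pairs; at B3LYP-D3(BJ)/def2-TZVP that member stays lower in 390, gives way in none, and the call is too close in 48; this pair was itself counted for the class.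

For a pair of the class that was not counted, the difference at B3LYP-D3(BJ)/def2-TZVP can be put equal to the one at B3LYP-D3(BJ)/def2-SVP, a rule that is off by 0.9 kcal/mol or less eight times out of ten; the ranking is kept in 390 of 438 ranked pairs; one reaction energy alone shifts by 8.3 kcal/mol in the median, at least double the 0.5 kcal/mol of a difference; the counts compare one setting with the other and give no verdict on either level.

This pair: a change of 0.1 kcal/mol in the difference, within the 0.9 kcal/mol that covers eight pairs in ten; and the 4-fluorophenyl member keeps the lower reaction energy from B3LYP-D3(BJ)/def2-SVP to B3LYP-D3(BJ)/def2-TZVP.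

How often such an estimate holds was counted on some computed cases of the class; for further cases it may hold less often.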